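Let us start with what sits on the reacting atoms in `COC(=O)[C:6](C(=O)OC)=[S+:9][O-:2].C[C:3]#[C:4]Br>>COC(=O)[C:6]1(C(=O)OC)[S:9][O:2][C:3](C)=[C:4]1Br`. C6 carries two ester groups and is double-bonded to S9, and S9 in turn carries O2, with a formal positive charge on sulfur and a formal negative charge on oxygen. On the alkyne we find a methyl group on C3 and a bromine atom on C4. The step drawn here, read from left to right, is a 1,3-dipolar cycloaddition of a sulfine (a thiocarbonyl oxide) to an alkyne. Two bonds form, C6-C4 and O2-C3, and the product holds a ring of five atoms: C6, S9, O2, C3 and C4. C6-S9 drops to a single bond, and the formal charges on S9 and O2 are gone. C3 and C4 end up joined by a double bond in the ring, with the bromine atom and the methyl group still in place.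

Now, how high is the saddle point on the way there? And when we say the barrier, which number do we mean, given one saddle point and several ways of quoting it? We need a convention on the board. Energies are given in electronic energy at ωB97M-V/def2-TZVP//B3LYP-D3(BJ)/def2-SVP in the gas phase and a barrier is counted from the separated molecules, unless something else is named.

The calculation gives a barrier of 23.1 kcal/mol above the separated molecules, in electronic energy at ωB97M-V/def2-TZVP//B3LYP-D3(BJ)/def2-SVP in the gas phase. That is our bare electronic energy, and we can now walk through the other kinds of energy one at a time. Zero-point energy is the energy of vibration that a molecule retains in its lowest vibrational state. With that term included, we have a barrier of 23.7 kcal/mol above the separated molecules, in electronic energy with zero-point energy at ωB97M-V/def2-TZVP//B3LYP-D3(BJ)/def2-SVP in the gas phase. Enthalpy comes next, with a barrier of 23.3 kcal/mol above the separated molecules, in enthalpy at ωB97M-V/def2-TZVP//B3LYP-D3(BJ)/def2-SVP in the gas phase. Then we turn to free energy, where the harmonic treatment shows a barrier of 36.2 kcal/mol above the separated molecules, in free energy (harmonic, 1 atm) at ωB97M-V/def2-TZVP//B3LYP-D3(BJ)/def2-SVP in the gas phase. If we take the low modes after Grimme, we arrive at a barrier of 37.0 kcal/mol above the separated molecules, in free energy (low modes after Grimme, 1 atm) at ωB97M-V/def2-TZVP//B3LYP-D3(BJ)/def2-SVP in the gas phase. Changing the standard state, we write a barrier of 34.3 kcal/mol above the separated molecules, in free energy (harmonic, 1 M) at ωB97M-V/def2-TZVP//B3LYP-D3(BJ)/def2-SVP in the gas phase. The low-mode counterpart is a barrier of 35.1 kcal/mol above the separated molecules, in free energy (low modes after Grimme, 1 M) at ωB97M-V/def2-TZVP//B3LYP-D3(BJ)/def2-SVP in the gas phase.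

So far every number starts from the separated molecules. The two partners also form a complex, and that minimum at the reactant end of the path is a starting point of its own. From that complex, we have a barrier of 29.0 kcal/mol above the complex of the two partners, in electronic energy at ωB97M-V/def2-TZVP//B3LYP-D3(BJ)/def2-SVP in the gas phase. Alongside it we write a barrier of 30.5 kcal/mol above the complex of the two partners, in free energy (low modes after Grimme, 1 atm) at ωB97M-V/def2-TZVP//B3LYP-D3(BJ)/def2-SVP in the gas phase. How far apart do the two zeros lie? Counted from the complex of the two partners the barrier in electronic energy at B3LYP-D3(BJ)/def2-SVP in the gas phase is 9.3 kcal/mol higher than counted from the separated molecules. The depth of the complex is no sharp number here: in a double-zeta basis close partners borrow each other's basis functions, and that lowers both the complex and the transition state by a few kcal/mol against the separated molecules.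

Where does the step lead, once the ring is closed? The step has a reaction energy of -51.6 kcal/mol between the minima at the two ends of the path, in electronic energy at ωB97M-V/def2-TZVP//B3LYP-D3(BJ)/def2-SVP in the gas phase. It also has a reaction energy of -57.7 kcal/mol between the minima at the two ends of the path, in electronic energy at B3LYP-D3(BJ)/def2-SVP in the gas phase.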